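What could the forecaster see, and what not? It had the drawn structures, the list of bonds that change, and the question. It had no number of any kind. I put myself in the same seat and read the drawing.

The reactant is `N[O:7][CH2:2][CH2:5][CH:9]=O`. O7 carries an amino group and is bonded to C2. C2 is bonded to C5, and C5 to C9. C9 is the aldehyde carbon. The products are `[CH2:2]=[CH2:5]` and `N[O:7][CH:9]=O`. I compare the two sides bond by bond. C9-O7 forms. C5-C9 breaks. C2-O7 breaks. C2-C5 rises to a double bond. The reacting atoms are O7, C2, C5 and C9, and at the saddle point they form a ring of four atoms.

Now the forecast. The forecaster reasoned that a four-membered arrangement of this kind should be costly, since the orbitals of the shifting sigma bonds would have to twist to overlap. It thought that two things would soften the cost. The forecaster pictured C9 as electrophilic on account of its carbonyl group, and it thought the amino group would make O7 a stronger nucleophile. It also expected the emerging double bond of ethylene to pay some energy back. The forecaster judged that two strong sigma bonds would have to be given up, so it expected a barrier above usual retro-ene values and below that of a purely forbidden cycloreversion. For the geometry, the forecaster expected C2-O7 to be stretched clearly beyond a normal single bond. It mistook C5-C9 for the weaker of the two breaking bonds, which in this alkoxyamine is C2-O7, so it expected C5-C9 to be stretched somewhat further than C2-O7. The forecaster concluded that the saddle point should look like neither side, and that it would be central.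

The RGD1 data set reports no path followed from this saddle point at a DFT level; it assigned the saddle point to this reaction with a trained classifier. The saddle point and the energies are the set's: electronic energies at B3LYP-D3/TZVP in the gas phase, each side as the set optimised it, each molecule on its own. Ours, at B3LYP-D3(BJ)/def2-SVP on the set's geometries, are the bond orders (Wiberg, IAO basis) and the IAO charges.

I begin with the geometry of the four-atom ring. The optimised saddle point has C2-O7 at 1.98 Å at the transition state. The forecast of 2.00 Å for C2-O7 was 0.02 Å too long, which counts as a hit. Next I look at the carbon-carbon bond that breaks, and the structure shows C5-C9 at 1.93 Å. On this length, the forecast of 2.20 Å for C5-C9 was 0.27 Å too long. The new bond completes the set, with C9-O7 at 1.64 Å.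

Lengths are one view. Bond orders are the other. Here the bond order of C2-O7 at the transition state, 0.34, is smaller than that of C5-C9, 0.48. The guess that C5-C9 would be stretched further than C2-O7 does not hold on either view. The bond between the two methylene carbons shows a bond order of 1.37 for C2-C5 at the transition state. How far has each bond come? C9-O7 stands at 55% of its change in bond order, C5-C9 stands at 51% of its change in bond order, and C2-O7 stands at 65% of its change in bond order. On average the three forming and breaking bonds stand at 57% of their change in bond order. As to where the saddle point sits between the two sides: the blind forecast that the transition state would be central holds: the saddle point is central.

Now the energies. For the step as a whole the calculation finds a 6.0 kcal/mol reaction energy. The way back has a 47.6 kcal/mol reverse barrier above the separate products. In the forward direction the climb comes out as a 53.6 kcal/mol barrier above the reactant. The blind forecast of 50.0 kcal/mol for the barrier was 3.6 kcal/mol too low.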